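`[H]/[N:4]=[C:2](\N)[CH2:5][CH2:9][CH2:6]C`

Six reacting atoms, H6, N4, C2, C5, C9 and C6, form the ring at the saddle point of this step: `[H]/[N:4]=[C:2](\N)[CH2:5][CH2:9][CH2:6]C>>N[C:2]([NH2:4])=[CH2:5].C[CH:6]=[CH2:9]`. The class of this step gathers steps that start from one molecule, drawn from a public data set and recomputed at one level, in each of which, as here, a hydrogen-nitrogen bond forms, a carbon-carbon bond breaks, a carbon-hydrogen bond breaks, two carbon-carbon single bonds become double bonds and a carbon-nitrogen double bond becomes a single bond. For the class it counts which bonds change and which of them share an atom, nothing else in the molecule; no member has more than 9 non-hydrogen atoms.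

What is the starting molecule? It is an open-chain amidine, pentanamidine. C2 carries an amino group and a double bond to N4, and N4 bears one hydrogen. From C2 the carbon chain runs through the methylene groups C5 and C9 to C6. C6 bears H6, a second hydrogen and the methyl group that ends the chain.

Which bonds does H6 change? The C6-H6 bond breaks and the N4-H6 bond forms.

Where does the carbon chain part? C9-C5 breaks, between the two methylene groups, and one molecule becomes two.

What happens to the bonds next to that cut? C6-C9 rises to a double bond, C2-C5 rises to a double bond, and C2-N4 drops to a single bond.

What do the two new molecules bear? N4 now bears two hydrogens, as a second amino group on C2, and C5 is the methylene end of a diaminoethene. The other molecule is propene, with the methyl group on C6 and C9 as its methylene end.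

Both barriers count from the minimum at the reactant end of the path, at B3LYP-D3(BJ)/def2-SVP in the gas phase, with geometries and harmonic frequencies of that level; in this class one molecule passes through the saddle point. The energy that vibrations keep at absolute zero, the zero-point energy, differs between starting point and saddle point: that difference is added to the electronic barrier. This step's barrier goes from 55.0 kcal/mol in electronic energy to 50.6 kcal/mol with zero-point energy: by -4.4 kcal/mol. Over 33 counted steps of the class: a median correction of -4.7 kcal/mol, -5.4 kcal/mol to -3.7 kcal/mol for four in five; this step's correction lies inside that range. With only the electronic barrier of a further step in hand: take off 4.7 kcal/mol, keep 1.0 kcal/mol as margin; at least four of five counted steps lay inside. Tried on this step: 55.0 kcal/mol with 4.7 kcal/mol taken off comes to 50.3 kcal/mol; the calculation gives 50.6 kcal/mol: 0.3 kcal/mol off, inside the margin.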